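`O=C1CC[N+:9](=[CH2:8])[N-:1]1.COB(OC)[C:2]#[CH:5]>>COB(OC)[C:2]1=[CH:5][N:1]2C(=O)CC[N:9]2[CH2:8]1`

`O=C1CC[N+:9](=[CH2:8])[N-:1]1.CC(C)(C)[C:2]#[CH:5]>>CC(C)(C)[C:2]1=[CH:5][N:1]2C(=O)CC[N:9]2[CH2:8]1`

Read from left to right, both reactions drawn here are of one class: each is a 1,3-dipolar cycloaddition of an azomethine imine to an alkyne.

The dimethoxyboryl member and the tert-butyl member differ at one position, the group on C2 of the alkyne. In the dimethoxyboryl member C2 is bonded to a boron atom bearing two methoxy groups; in the tert-butyl member it is bonded to a quaternary carbon bearing three methyl groups. That group sits directly on an atom that gains a bond. The other alkyne carbon, C5, bears a hydrogen. The azomethine imine is the same molecule in both members: a five-membered ring of two adjacent nitrogens, a carbonyl carbon and two methylene carbons. N9 holds the formal positive charge and a double bond to the exocyclic methylene carbon C8; N1 holds the formal negative charge and is bonded to the carbonyl carbon. In both members two bonds form, C8-C2 and N1-C5, and none breaks. C8-N9 drops to a single bond, and C2-C5 drops from a triple to a double bond. Each product is a bicycle of two five-membered rings that share the nitrogen-nitrogen bond. The new ring carries the varied group on its carbon-carbon double bond, and both nitrogens are formally neutral.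

A gap is called only where it is larger than 1.0 kcal/mol; every barrier below is computed at B3LYP-D3(BJ)/def2-SVP in the gas phase; both members' barriers are counted from the separated molecules; both kinds of energy are computed on one set of geometries, optimised at B3LYP-D3(BJ)/def2-SVP, with the harmonic frequencies from there; a free energy here means 298.15 K and an ideal gas at 1 atm for every molecule; the free energy, unlike the electronic energy, counts that two separate molecules give up free motion to reach one saddle point. The dimethoxyboryl member's barrier stands at 2.8 kcal/mol and the tert-butyl member's at 7.2 kcal/mol in electronic energy; between the two lies a gap of 4.4 kcal/mol, the dimethoxyboryl member being the lower. In free energy the barrier is 16.4 kcal/mol for the dimethoxyboryl member and 21.2 kcal/mol for the tert-butyl member: the two lie 4.8 kcal/mol apart, and the dimethoxyboryl member has the lower barrier. The dimethoxyboryl member's barrier moves by +13.6 kcal/mol from electronic energy to free energy, the tert-butyl member's by +14.0 kcal/mol; with its sign, as the tert-butyl member's barrier less the dimethoxyboryl member's, the gap reads +4.4 kcal/mol and then +4.8 kcal/mol: a move of 0.4 kcal/mol. Among 147 counted pairs that 168 reactions of the class form, a single barrier moves by a median of 13.7 kcal/mol, the gap of a pair by a median of 0.6 kcal/mol, signs left aside; eight of ten gaps stay within 1.0 kcal/mol; the order that is called in electronic energy, in 103 pairs, stands in free energy in 92, is turned round in none and is too close to call in 11; this pair is one of those counted. Should a further pair of this class come up, take the gap in electronic energy as the estimate of the gap in free energy, usually to within 1.0 kcal/mol; against a gap's 0.6 kcal/mol, a barrier's own median move is 13.7 kcal/mol: twice as much or more; what is counted is what the change of the kind of energy does to a pair's gap, not the error of the harmonic treatment. Worked on this pair: a move of 0.4 kcal/mol, within the allowance of 1.0 kcal/mol; the pair's order holds: the dimethoxyboryl member has the lower barrier in electronic energy and in free energy.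

How often such an estimate holds was counted on some computed cases of the class; for further cases it may hold less often.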